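What do people mean by "the barrier" of this step, when one saddle point can carry several numbers?

Start with the drawing: `C[c:6]1nc[cH:9][n:8][n:2]1.Br[C:5]#[CH:7]>>C[c:6]1nc[cH:9][c:5](Br)[cH:7]1.[N:8]#[N:2]`. In the ring, C6 carries the methyl group and is bonded to N2; C9 carries a hydrogen and is bonded to N8, and N2 and N8 are bonded to each other. On the alkyne, C5 carries the bromine and C7 carries a hydrogen. C6-C7 and C9-C5 are the new bonds. C6-N2 and N8-C9 break, and N2 and N8 leave as dinitrogen. The methyl group stays on C6, and the bromine stays on C5.

The step drawn here, read from left to right, is a Diels-Alder reaction of a triazine or pyridazine with an alkyne in which dinitrogen leaves in the same kinetic step. From the saddle point the path followed at this level leads down to the aromatic ring and dinitrogen and passes the bicyclic adduct's geometry without stopping at a minimum.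

Three questions are now open. How high is the saddle point? From which starting point is that height counted? And what becomes of the number when the same structures go to another level?

Here is the convention: the level is ωB97M-V/def2-TZVP//B3LYP-D3(BJ)/def2-SVP in the gas phase, the energies are given in electronic energy and a barrier is counted from the separated molecules, unless something else is named. On that footing the calculation gives a 24.3 kcal/mol barrier at ωB97M-V/def2-TZVP//B3LYP-D3(BJ)/def2-SVP in the gas phase, in electronic energy, above the separated molecules.

That is one answer to your question, and it has a zero built into it. The two partners can also form a complex, and this minimum at the reactant end of the path is a starting point of its own. The same saddle point then carries a 28.3 kcal/mol barrier at ωB97M-V/def2-TZVP//B3LYP-D3(BJ)/def2-SVP in the gas phase, in electronic energy, above the complex of the two partners. The gap between the two zeros can also be read at the level of the geometries. Counted from the complex of the two partners the barrier in electronic energy at B3LYP-D3(BJ)/def2-SVP in the gas phase is 5.4 kcal/mol higher than counted from the separated molecules. The depth of the complex is no sharp number here: in a double-zeta basis close partners borrow each other's basis functions, and that lowers both the complex and the transition state by a few kcal/mol against the separated molecules.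

Now keep every structure as it is and change the method alone: the barrier in electronic energy above the separated molecules in the gas phase, always with the saddle point and the minima on both sides as optimised at B3LYP-D3(BJ)/def2-SVP, comes to 20.6 kcal/mol at B3LYP-D3(BJ)/def2-SVP, 27.6 kcal/mol at B3LYP/6-31G(d), 23.1 kcal/mol at B3LYP-D3(BJ)/def2-TZVP and 24.3 kcal/mol at ωB97M-V/def2-TZVP. Take the shifts one at a time. In electronic energy in the gas phase, the change from B3LYP-D3(BJ)/def2-SVP to B3LYP/6-31G(d)//B3LYP-D3(BJ)/def2-SVP raises the barrier, counted from the separated molecules, by 7.0 kcal/mol. In electronic energy in the gas phase, the change from B3LYP-D3(BJ)/def2-SVP to B3LYP-D3(BJ)/def2-TZVP//B3LYP-D3(BJ)/def2-SVP raises the barrier, counted from the separated molecules, by 2.5 kcal/mol.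

One question remains: where does the step lead? The step shows a -102.2 kcal/mol reaction energy at B3LYP-D3(BJ)/def2-SVP in the gas phase, in electronic energy, between the minima at the two ends of the path. It also shows a -104.9 kcal/mol reaction energy at ωB97M-V/def2-TZVP//B3LYP-D3(BJ)/def2-SVP in the gas phase, in electronic energy, between the minima at the two ends of the path.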